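The forecaster could see the structures and the bonds that change. It could see the level and the medium too. It could see no number of the calculation. So I begin where it began, with the drawing.

The step as drawn: `c1ccc([N+:6](=[CH2:5])[O-:7])cc1.C[CH:2]=[CH2:9]>>C[C@@H:2]1[O:7][N:6](c2ccccc2)[CH2:5][CH2:9]1`.

The step drawn here, read from left to right, is a 1,3-dipolar cycloaddition of a nitrone to an alkene.

Partner A is `[CH2:5]=[N+:6]([O-:7])c1ccccc1`, which bears C5, N6 and O7, and partner B is `[CH2:9]=[CH:2]C`, which bears C2 and C9.

I read the atoms one at a time. C5 is a methylene end, double-bonded to N6. N6 bears the phenyl ring and the positive formal charge. O7 is bonded to N6 and bears the negative formal charge. C2 bears the methyl group. C9 is the methylene end of the double bond in the other molecule. Two bonds form: C5-C9 and O7-C2. C5-N6 drops to a single bond, and C9-C2 drops to a single bond. The product is a ring of five atoms, running O7, N6, C5, C9, C2 and back to O7. The phenyl ring stays on N6. The methyl group stays on C2.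

Now the forecast, reasoned from that drawing alone. The forecaster reasoned that a plain hydrocarbon alkene would meet a nitrone of ordinary reactivity, and it guessed a height for the barrier from that. It expected C5-C9 to be the shorter of the two new bonds, because C9 would offer C5 an end without a methyl group. It expected O7-C2 to stay longer, at the carbon with the methyl group. The forecaster judged that both distances would stay beyond normal bond lengths. It concluded that the transition state would be central, midway along the path.

That is the whole forecast. I take its items one by one, and I settle each before I move on.

Is there any intermediate to worry about? The path has a single stage.

I go to the saddle point and take the carbon-carbon contact. In the optimised structure I find a C5-C9 distance of 2.19 Å at the transition state. The forecast of 2.18 Å for C5-C9 turned out 0.01 Å too short, which counts as a hit.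

Now the contact at the oxygen. The same structure has an O7-C2 distance of 2.25 Å. The forecast of 2.30 Å for O7-C2 turned out 0.05 Å too long, which counts as a hit.

For scale I want the finished ring. There the calculation has a C5-C9 distance of 1.53 Å at the product end of the path and an O7-C2 distance of 1.46 Å.

Geometry is settled. Next question: how high is the climb? I need a convention for that. Unless something else is named, barriers are counted from the complex of the two partners and given in electronic energy, in the gas phase, at PBE0-D3(BJ)/def2-TZVP//B3LYP-D3(BJ)/def2-SVP. This step's numbers are for its endo transition state.

One functional and one basis set would be a thin answer, so I take several. The barrier in electronic energy above the complex of the two partners in the gas phase, always with the saddle point and the minima on both sides as optimised at B3LYP-D3(BJ)/def2-SVP, comes to 10.0 kcal/mol at B3LYP-D3(BJ)/def2-SVP, 12.8 kcal/mol at B3LYP-D3(BJ)/def2-TZVP, 15.1 kcal/mol at M06-2X/def2-TZVP, 8.5 kcal/mol at PBE0-D3(BJ)/def2-SVP and 10.8 kcal/mol at PBE0-D3(BJ)/def2-TZVP. The blind forecast of 15.5 kcal/mol for the barrier in electronic energy above the complex of the two partners at PBE0-D3(BJ)/def2-TZVP//B3LYP-D3(BJ)/def2-SVP in the gas phase turned out 4.7 kcal/mol too high.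

What lies on the far side of the saddle point? The ring is closed there, and the calculation has a -36.3 kcal/mol reaction energy at PBE0-D3(BJ)/def2-TZVP//B3LYP-D3(BJ)/def2-SVP in the gas phase, in electronic energy, between the minima at the two ends of the path.

Back to the climb. What does it cost each partner to take up its shape at the saddle point? The electronic distortion energy of partner B at B3LYP-D3(BJ)/def2-SVP in the gas phase, 6.8 kcal/mol, is smaller than that of partner A, 10.0 kcal/mol. Against that stands an electronic interaction energy of -12.4 kcal/mol between the two distorted partners at the transition state at B3LYP-D3(BJ)/def2-SVP in the gas phase.

Now the electrons. By bond order is meant the Wiberg bond order in the IAO basis, by charge the IAO charge, at B3LYP-D3(BJ)/def2-SVP.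

I start with the atoms of partner A. At the carbon end the calculation assigns a charge of -0.27 e on C5 at the reactant end of the path, then a charge of -0.18 e on C5 at the transition state. The oxygen end carries a charge of -0.50 e on O7 at the reactant end of the path, then a charge of -0.47 e on O7 at the transition state.

Partner B next. Its methylene end carries a charge of -0.31 e on C9 at the reactant end of the path, then a charge of -0.32 e on C9 at the transition state. The carbon with the methyl group carries a charge of -0.10 e on C2 at the reactant end of the path, then a charge of -0.06 e on C2 at the transition state.

Now the bonds themselves, at the saddle point. The new ones stand at C5-C9 with a bond order of 0.38 and O7-C2 with a bond order of 0.27. Set side by side, the bond order of O7-C2 at the transition state, 0.27, is smaller than that of C5-C9, 0.38.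

The old bonds still carry their share: C5-N6 with a bond order of 1.35 at the transition state, C9-C2 with a bond order of 1.57 and N6-O7 with a bond order of 1.21.

One question remains. How far along the path does the saddle point stand? C5-C9 has covered 38% of the way to its product bond order. O7-C2 has covered 30% of the way to its product bond order. The two forming bonds have made 34% of their change in bond order on average. On the position of the saddle point, the blind forecast that the transition state would be central does not hold: the saddle point is early.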